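Let us start from the atoms that react and what hangs on them: `C[S@+:5]([CH2:8][C:3](c1ccco1)=[CH2:6])[CH2-:1]>>C[S:5][CH2:1][CH2:6][C:3](c1ccco1)=[CH2:8]`. S5 carries a methyl group, the negatively charged methylene C1 and the allylic methylene C8, and the formal plus sits on S5. C8 is joined to C3, which bears the furan ring, and C3 is double-bonded to the methylene end C6. On the right we have a neutral sulfide. Reading across the arrow, C6-C1 forms, C8-S5 breaks, C3-C8 rises to a double bond and C6-C3 drops to a single bond. At the transition state the reacting atoms form a ring of five atoms.

The step drawn here, read from left to right, is a [2,3]-sigmatropic rearrangement of an allylic sulfonium or ammonium ylide.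

What would we guess from the drawing alone? The forecaster reasoned that the ylide carbon had no stabilising group. It expected that reactant to sit high in energy and to react eagerly. The forecaster judged the ring at the transition state easy to reach through the sulfur bridge. It thought the furan ring would ease the barrier slightly. The forecaster expected the loss of the ylide's charge separation to carry the step downhill. The furan ring was thought to count for little in the reaction energy.

Now we turn to the climb itself. Before we write any energy, here the level is ωB97M-V/def2-TZVP//B3LYP-D3(BJ)/def2-SVP in the gas phase, energies are told in electronic energy and a barrier is measured from the reactant at its lowest located minimum, save where something else is named. For this saddle point the calculation gives a barrier of 7.2 kcal/mol above the reactant at its lowest located minimum, in electronic energy at ωB97M-V/def2-TZVP//B3LYP-D3(BJ)/def2-SVP in the gas phase. The blind forecast of 11.0 kcal/mol for the barrier in electronic energy above the reactant at its lowest located minimum at ωB97M-V/def2-TZVP//B3LYP-D3(BJ)/def2-SVP in the gas phase turned out 3.8 kcal/mol too high.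

We keep the same saddle point on the board and change the kind of energy, one term at a time. Zero-point energy is the vibrational energy that a molecule keeps even in its lowest vibrational state. With that term in place we write a barrier of 6.5 kcal/mol above the reactant at its lowest located minimum, in electronic energy with zero-point energy at ωB97M-V/def2-TZVP//B3LYP-D3(BJ)/def2-SVP in the gas phase. The next line on the board is a barrier of 6.3 kcal/mol above the reactant at its lowest located minimum, in enthalpy at ωB97M-V/def2-TZVP//B3LYP-D3(BJ)/def2-SVP in the gas phase. Then comes a barrier of 6.4 kcal/mol above the reactant at its lowest located minimum, in free energy (harmonic, 1 atm) at ωB97M-V/def2-TZVP//B3LYP-D3(BJ)/def2-SVP in the gas phase. Treating the low modes differently, we write a barrier of 6.6 kcal/mol above the reactant at its lowest located minimum, in free energy (low modes after Grimme, 1 atm) at ωB97M-V/def2-TZVP//B3LYP-D3(BJ)/def2-SVP in the gas phase. The standard state is the last thing we change. For the harmonic treatment we have a barrier of 6.4 kcal/mol above the reactant at its lowest located minimum, in free energy (harmonic, 1 M) at ωB97M-V/def2-TZVP//B3LYP-D3(BJ)/def2-SVP in the gas phase. For the Grimme treatment we have a barrier of 6.6 kcal/mol above the reactant at its lowest located minimum, in free energy (low modes after Grimme, 1 M) at ωB97M-V/def2-TZVP//B3LYP-D3(BJ)/def2-SVP in the gas phase.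

What happens if we hold the geometries still and change only the method? The barrier in electronic energy above the reactant at its lowest located minimum in the gas phase, always with the saddle point and the minima on both sides as optimised at B3LYP-D3(BJ)/def2-SVP, comes to 3.8 kcal/mol at B3LYP-D3(BJ)/def2-SVP, 6.7 kcal/mol at ωB97X-D/6-311+G(d,p), 7.4 kcal/mol at ωB97X-D/def2-TZVP and 7.2 kcal/mol at ωB97M-V/def2-TZVP. Taking one shift at a time, with B3LYP-D3(BJ)/def2-SVP as the reference, ωB97X-D/6-311+G(d,p)//B3LYP-D3(BJ)/def2-SVP gives a barrier, counted from the reactant at its lowest located minimum, that is 2.9 kcal/mol higher, in electronic energy in the gas phase. Next, with B3LYP-D3(BJ)/def2-SVP as the reference, ωB97X-D/def2-TZVP//B3LYP-D3(BJ)/def2-SVP gives a barrier, counted from the reactant at its lowest located minimum, that is 3.6 kcal/mol higher, in electronic energy in the gas phase.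

Finally we follow the arrow to the sulfide. The calculation also holds a reaction energy of -56.9 kcal/mol between the minima at the two ends of the path, in electronic energy at B3LYP-D3(BJ)/def2-SVP in the gas phase. The path ends with a reaction energy of -54.3 kcal/mol between the minima at the two ends of the path, in electronic energy at ωB97M-V/def2-TZVP//B3LYP-D3(BJ)/def2-SVP in the gas phase. We also note a reaction energy of -53.9 kcal/mol between the reactant and the product, each at its lowest located minimum, in electronic energy at ωB97M-V/def2-TZVP//B3LYP-D3(BJ)/def2-SVP in the gas phase. The blind forecast of -48.0 kcal/mol for the reaction energy in electronic energy between the reactant and the product, each at its lowest located minimum at ωB97M-V/def2-TZVP//B3LYP-D3(BJ)/def2-SVP in the gas phase turned out 5.9 kcal/mol too high.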